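`O=C(C(F)(F)F)[C@@H:9]1[CH2:6][C@@H:4]2[CH:1]=[CH:11][C@H:2]1[CH:10]=[CH:3]2>>O=C(C(F)(F)F)[CH:9]=[CH2:6].[cH:4]1[cH:1][cH:11][cH:2][cH:10][cH:3]1`

`F[C@@H:9]1[CH2:6][C@H:4]2[CH:1]=[CH:11][C@@H:2]1[CH:10]=[CH:3]2>>F[CH:9]=[CH2:6].[cH:4]1[cH:1][cH:11][cH:2][cH:10][cH:3]1`

The two reactions drawn here belong to one class: read from left to right, each is a retro-Diels-Alder loss of an alkene from a bicyclooctadiene to an arene.

The single change between the two structures lies on C9: the trifluoroacetyl member carries a trifluoroacetyl group there, joined through its carbonyl carbon, and the fluoro member carries a fluorine atom. Each reactant is a bicyclooctadiene whose bridgehead atoms C2 and C4 are linked by three two-carbon bridges: C11 and C1 joined by a double bond, C10 and C3 joined by a double bond, and the saturated bridge of C9 and C6, in which C6 is a methylene carbon. In both reactions C2-C9 and C4-C6 break, and the saturated bridge leaves the skeleton. No bond forms between atoms that were previously unconnected. C9-C6 rises to a double bond, and the six atoms C4, C1, C11, C2, C10 and C3 remain as the ring of benzene, the product common to both members. The changed group stands directly on a reacting atom: C9 is one end of the breaking bond C2-C9. The other product bears that group on the new double bond: the trifluoroacetyl member gives the alkene with the trifluoroacetyl group on C9, and the fluoro member gives fluoroethene.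

The two barriers have the same kind of zero: the reactant at its lowest located minimum; a gap is called only where it is larger than 1.0 kcal/mol; one set of geometries, from B3LYP-D3(BJ)/def2-SVP, serves both levels; all barriers here are electronic energies in the gas phase.

The trifluoroacetyl member's barrier stands at 23.4 kcal/mol and the fluoro member's at 35.9 kcal/mol at M06-2X/def2-TZVP, a gap of 12.5 kcal/mol with the trifluoroacetyl member as the lower.

At ωB97M-V/def2-TZVP the barrier is 26.8 kcal/mol for the trifluoroacetyl member and 39.0 kcal/mol for the fluoro member, a gap of 12.2 kcal/mol with the trifluoroacetyl member as the lower.

The barriers move by +3.4 kcal/mol for the trifluoroacetyl member and by +3.1 kcal/mol for the fluoro member between M06-2X/def2-TZVP and ωB97M-V/def2-TZVP; the gap between the two, counted as the fluoro member's barrier less the trifluoroacetyl member's, changes from +12.5 kcal/mol to +12.2 kcal/mol, by 0.3 kcal/mol.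

With 86 pairs of 83 reactions of this class counted, the same change of level moves a barrier by 3.2 kcal/mol in the median and a pair's gap by 0.1 kcal/mol, sizes without sign; eight of ten gaps move by 0.3 kcal/mol or less; the order that is called at M06-2X/def2-TZVP, in 38 pairs, stands at ωB97M-V/def2-TZVP in 35, is turned round in none and is too close to call in 3; this pair is among those counted.

Where a further pair of the class comes in, the gap at M06-2X/def2-TZVP carries over to ωB97M-V/def2-TZVP as it is, within 0.3 kcal/mol in eight cases of ten; a single barrier is another matter: its median move, 3.2 kcal/mol, is at least twice the gap's, 0.1 kcal/mol; these numbers are on the change of level alone, not on how true either level is.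

This pair's own move of the gap, 0.3 kcal/mol, lies within the 0.3 kcal/mol that covers eight cases of ten; the order of the two holds, with the trifluoroacetyl member the lower at M06-2X/def2-TZVP as at ωB97M-V/def2-TZVP.

How often such an estimate holds was counted on some computed cases of the class; for further cases it may hold less often.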